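I begin with what the forecaster could see: the structures, the bonds that change, the level, the medium and the question. It could see no number of the calculation. I take the same seat and read the step as drawn: `FC[C:8](CF)=[O+:6][O-:2].C[OH:4]>>C[O:4][C:8](CF)(CF)[O:6][OH:2]`. The step drawn here, read from left to right, is a gas-phase addition of the O-H bond of a single water or alcohol molecule across a carbonyl oxide. Partner A is `[O-:2][O+:6]=[C:8](CF)CF`, which bears O2, O6 and C8, and partner B is `C[OH:4]`, which bears H4 and O4.

I read partner A. C8 carries two fluoromethyl groups and a double bond to O6. O6 bears a formal plus charge and is joined to O2, which bears a formal minus charge. Partner B is plain: O4 is joined to a methyl group and to H4. The drawing names three bonds that form or break. C8-O4 forms. O2-H4 forms. O4-H4 breaks. Alongside, C8-O6 drops to a single bond.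

Now the forecaster's reasoning. It reasoned that C8 would be electron poor and O2 basic. It thought the two fluoromethyl groups would make C8 still more electrophilic. It expected the partners to form a complex with H4 already aimed at O2. It reasoned that the path from that complex to the saddle point would need only modest reorganisation. It argued that the barrier should still not vanish because a new bond would have to form at C8 and H4 would have to leave O4 in part. From this the forecaster guessed a figure for the barrier. It expected C8-O4 to stay long and partly formed because C8 would have to pyramidalise. It thought the shift of H4 to O2 would be somewhat further along. It judged the bond at carbon early and the proton shift intermediate. It concluded that the transition state would be central.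

I turn to the calculation. It locates a saddle point with a single imaginary frequency of 397i cm-1, and the path runs in one stage. How high is that saddle point? What follows is electronic energy at ωB97M-V/def2-TZVP on geometries from B3LYP-D3(BJ)/def2-SVP in the gas phase wherever nothing else is named, with each barrier counted from the complex of the two partners. The calculation gives a barrier in electronic energy above the complex of the two partners at ωB97M-V/def2-TZVP//B3LYP-D3(BJ)/def2-SVP in the gas phase that comes to 6.0 kcal/mol. The blind forecast of 7.0 kcal/mol for the barrier in electronic energy above the complex of the two partners at ωB97M-V/def2-TZVP//B3LYP-D3(BJ)/def2-SVP in the gas phase was 1.0 kcal/mol too high, which counts as a hit. The step as a whole carries a reaction energy of -36.4 kcal/mol in electronic energy between the minima at the two ends of the path at ωB97M-V/def2-TZVP//B3LYP-D3(BJ)/def2-SVP in the gas phase.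

What does each partner pay for its shape? The electronic distortion energy of partner A at B3LYP-D3(BJ)/def2-SVP in the gas phase, 16.7 kcal/mol, is larger than that of partner B, 6.1 kcal/mol. Against that cost stands an electronic interaction energy of -32.5 kcal/mol between the two distorted partners at the transition state at B3LYP-D3(BJ)/def2-SVP in the gas phase. Which orbital pair lies closer? The gap from the HOMO of partner B to the LUMO of partner A at B3LYP-D3(BJ)/def2-SVP, 5.0 eV, is smaller than the gap from the HOMO of partner A to the LUMO of partner B at B3LYP-D3(BJ)/def2-SVP, 8.1 eV.

Now the geometry, bond by bond. The optimised structure has a C8-O4 distance of 1.99 Å at the transition state. The forecast of 1.95 Å for C8-O4 was 0.04 Å too short, which counts as a hit. The same bond ends the path with a C8-O4 distance of 1.40 Å at the product end of the path. I go on to the bond that H4 makes with O2, which stands at an O2-H4 distance of 1.46 Å at the transition state. The forecast of 1.45 Å for O2-H4 was 0.01 Å too short, which counts as a hit. The bond that H4 leaves shows an O4-H4 distance of 0.98 Å at the reactant end of the path and then an O4-H4 distance of 1.07 Å at the transition state.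

Does charge pass between the partners? By bond order is meant the Wiberg bond order in the IAO basis, by charge the IAO charge, at B3LYP-D3(BJ)/def2-SVP. Partner B has given up 0.09 e of charge at the transition state, and partner A has taken up 0.09 e of charge at the transition state. On O4 I find -0.57 e on O4 at the reactant end of the path and -0.46 e on O4 at the transition state.

My final question: how far have the bonds come at the saddle point? C8-O4 stands at 35% of its change in bond order. O2-H4 stands at 24% of its change in bond order, and O4-H4 stands at 22% of its change in bond order. The guess that the shift of H4 would be further along than C8-O4 does not hold: by bond order the shift lags behind. On average the three forming and breaking bonds stand at 27% of their change in bond order. The blind forecast that the transition state would be central does not hold: the saddle point is early.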